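Before any number, what does the drawing settle? The reaction of the methylthio member is `O=c1o[cH:8][c:1](C(F)(F)F)[cH:7][cH:9]1.CS[C:5]#[CH:3]>>CS[C:5]1=[CH:3][C@H:9]2C(=O)O[C@@H:8]1[C:1](C(F)(F)F)=[CH:7]2`. The ring partner, `O=c1o[cH:8][c:1](C(F)(F)F)[cH:7][cH:9]1`, is common to both members and has six ring atoms. Its trifluoromethyl group stands on C1, and C1 is bonded to C8. The carbonyl carbon of the ester group is bonded to C9. The two new bonds are drawn plainly: C8-C5 forms and C9-C3 forms. The alkyne partner, `CS[C:5]#[CH:3]`, carries its methylthio group on C5, and C3 bears a hydrogen. In the other member the alkyne is `O=[N+]([O-])c1ccc([C:5]#[CH:3])cc1`, with a 4-nitrophenyl group on that same C5. What has been changed, then, is the group on an atom that gains a bond, and nothing else.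

What should this one change do to the barrier? The forecaster reasoned that the trifluoromethyl group and the carbonyl would make the ring electron-poor. It argued that the barrier would then depend on how well the alkyne could donate into the ring. The forecaster thought that sulfur would feed its lone pairs into the triple bond and put nucleophilic character on C3. The forecaster expected the 4-nitrophenyl group to withdraw density from the triple bond, which would be the wrong direction for this ring. It concluded that the methylthio alkyne would have the lower barrier, and it guessed the size of the gap as well.

Barriers are counted from the separated molecules; unless something else is named they are given in electronic energy, in the gas phase, at ωB97M-V/def2-TZVP//B3LYP-D3(BJ)/def2-SVP. The blind forecast that the methylthio member would have the lower barrier holds: the barrier in electronic energy above the separated molecules at ωB97M-V/def2-TZVP//B3LYP-D3(BJ)/def2-SVP in the gas phase for the 4-nitrophenyl member, 22.6 kcal/mol, is higher than that for the methylthio member, 20.3 kcal/mol. How wide is the gap between the two? In the calculation, the barrier in electronic energy above the separated molecules at ωB97M-V/def2-TZVP//B3LYP-D3(BJ)/def2-SVP in the gas phase of the methylthio member lies 2.3 kcal/mol below that of the 4-nitrophenyl member. On that width, the blind forecast of 3.0 kcal/mol for the gap by which the methylthio member would lie below the other, both barriers taken in electronic energy above the separated molecules at ωB97M-V/def2-TZVP//B3LYP-D3(BJ)/def2-SVP in the gas phase, came out 0.7 kcal/mol too large, which counts as a hit. How much hangs on the method behind the energies? The barrier in electronic energy above the separated molecules at B3LYP-D3(BJ)/def2-SVP in the gas phase for the methylthio member, 15.8 kcal/mol, is lower than that for the 4-nitrophenyl member, 17.2 kcal/mol.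

A barrier is one number, and a sceptic wants to see the saddle points behind it. What can be compared there? The bond orders are of Wiberg's kind, in the IAO basis and the charges are IAO charges, at B3LYP-D3(BJ)/def2-SVP. Where on the path do these saddle points stand? In the optimised structures, the transition state is early in both members. And where does the path end? The reaction energy in electronic energy between the separate, relaxed molecules of the two sides at ωB97M-V/def2-TZVP//B3LYP-D3(BJ)/def2-SVP in the gas phase for the 4-nitrophenyl member, -40.0 kcal/mol, is higher than that for the methylthio member, -42.6 kcal/mol.

Now the bonds. The changed group stands on C5. The new bond at that atom is C8-C5, and the other new bond is C9-C3. How do the two compare within the methylthio member? C9-C3 and C8-C5 are about equally far along at the transition state of the methylthio member. And how evenly do the bonds change in each member? The synchronicity at the transition state of the 4-nitrophenyl member, 0.83, is smaller than that at the transition state of the methylthio member, 0.98. What of the ring carbons C8 and C9, and of the overall progress of the two new bonds? The two members are about the same in the mean share of their change in bond order that the two forming bonds have made, the charge on C9 and the charge on C8, all at the transition state.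

That leaves the two alkyne carbons. C5 carries the changed group itself. The charge on C5 at the transition state of the methylthio member, -0.21 e, is more negative than that at the transition state of the 4-nitrophenyl member, -0.03 e. At the other end of the triple bond sits C3, the atom that bonds to C9. The calculation finds that the charge on C3 at the transition state of the 4-nitrophenyl member, -0.18 e, is more positive than that at the transition state of the methylthio member, -0.23 e. Does the charge on C3 at the transition state go along with the barrier here? In this pair the lower barrier in electronic energy above the separated molecules at ωB97M-V/def2-TZVP//B3LYP-D3(BJ)/def2-SVP in the gas phase goes with the more negative charge on C3 at the transition state.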